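Here is the step as drawn: `c12ccc(-c3[nH]c(=O)c(C(O)=O)c(c3CC)O)cc1cc(n2C)C[N:9](C(C)(C)C)CCC[CH2:8][Br:3]>>c12c(cc(cc2)-c2c(c(O)c(c(=O)[nH]2)C(O)=O)CC)cc(n1C)C[N+:9]1([CH2:8]CCC1)C(C)(C)C.[Br-:3]`.

The forecaster's first thought was that a neutral molecule would have to produce a cation and an anion here. Read off the drawing, N9 carries a tert-butyl group, a methylene that joins it to the fused ring system, and a chain of four carbons, with C8 as the terminal carbon and Br3 on C8. N9-C8 forms and C8-Br3 breaks. The product has a five-membered ring holding a positive nitrogen, and bromide leaves as an anion. The carboxylic acid and the hydroxyl group on the far ring appear unchanged on both sides. In kind, the step is a ring closure in which an amine displaces bromide from its own chain.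

The forecaster reasoned that this separation of charge would be costly in the gas phase. The forecaster thought that bromide would find little help beyond the nearby ammonium centre and the polarisable framework. The forecaster expected some relief from the ring closure, with the chain able to hold the lone pair of N9 near C8. The forecaster assumed that N9 would be electron-rich with its three alkyl-type substituents. The tert-butyl group should make the attack of N9 demanding, and the other substituent on N9 should add to that. C8 was thought to be easy to reach. The forecaster judged the barrier by weighing these points against each other. The forecaster reasoned that ion-pair character would have to build up before the energy turned over. The forecaster pictured C8-Br3 stretched at the saddle point. The forecaster expected N9-C8 to be fairly short, with the ring and the tert-butyl group keeping it from being shorter.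

Now the calculation. The origin of the energies and geometries is a neural network potential, OrbMol v2. Barriers start from the minimum on the reactant side, in gas-phase electronic energy. The ring closure faces a barrier that comes to 29.9 kcal/mol. The blind guess of 25.0 kcal/mol for the barrier was 4.9 kcal/mol too low. Next comes a reaction energy of 6.6 kcal/mol between the path's two minima, the products staying together as an ion pair. The barrier is that of a single starting conformer.

The transition state itself is the next thing to look at. GFN2-xTB provided the bond orders, of Wiberg's kind. The optimised structure carries N9-C8 with a bond order of 0.35 in the transition structure and C8-Br3 with a bond order of 0.51.

On the carbon-bromine side, the computation returns a C8-Br3 distance of 1.95 Å at the reactant end and C8-Br3 measuring 2.54 Å in the transition state. The forecast of 2.60 Å for C8-Br3 ended up 0.06 Å too long. The nitrogen-carbon bond comes out with N9-C8 measuring 1.52 Å at the end of the path and N9-C8 measuring 2.03 Å in the transition structure. The guess of 2.05 Å for N9-C8 came out 0.02 Å too long. The potential imitates ωB97M-V in def2-TZVPD. The uphill reaction energy belongs to the gas phase. A polar solvent stabilises the ammonium and bromide ions, and there such a ring closure runs downhill.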